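In `N#C[C:8](=[O:9])[CH2:6][OH:3]` the carbonyl carbon C8 carries a cyano group and the oxygen O9, and it is joined to C6. C6 in turn holds the hydrogen H6 and the hydroxyl oxygen O3, whose own hydrogen is H3. The product `N#C[C@H:8]([OH:9])[CH:6]=[O:3]` has the two functions exchanged: C8 is now the carbon with a hydroxyl group, and C6 is an aldehyde carbon. Reading one structure against the other gives the list of changes. H6 leaves C6 and arrives on the neighbouring carbon, so C6-H6 breaks and C8-H6 forms. H3 leaves O3 and arrives on the carbonyl oxygen, so O3-H3 breaks and O9-H3 forms. Along with these transfers O3-C6 rises to a double bond and C8-O9 drops to a single bond. Two hydrogens thus travel in the same direction, from the alcohol end to the ketone end, in the same step. At the saddle point the reacting atoms form a ring of six atoms: C8, O9, H3, O3, C6 and H6.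

How high is the climb to this saddle point, and how much does the answer depend on the level at which it is evaluated? The energies need a convention: what follows is electronic energy at B3LYP-D3(BJ)/def2-SVP in the gas phase wherever nothing else is named, with each barrier counted from the minimum at the reactant end of the path. The saddle point and both minima were optimised there, and for them the calculation gives a 43.9 kcal/mol barrier in electronic energy above the minimum at the reactant end of the path at B3LYP-D3(BJ)/def2-SVP in the gas phase. Reactant and product contain the same kinds of groups in exchanged positions, and the calculation gives a reaction energy of 1.1 kcal/mol in electronic energy between the minima at the two ends of the path at B3LYP-D3(BJ)/def2-SVP in the gas phase.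

What remains when the dispersion term is left out of the same functional? The calculation then gives a 44.0 kcal/mol barrier in electronic energy above the minimum at the reactant end of the path at B3LYP/def2-SVP//B3LYP-D3(BJ)/def2-SVP in the gas phase, along with a reaction energy of 1.3 kcal/mol in electronic energy between the minima at the two ends of the path at B3LYP/def2-SVP//B3LYP-D3(BJ)/def2-SVP in the gas phase. According to the calculation, at B3LYP-D3(BJ)/def2-SVP, in electronic energy, the D3(BJ) dispersion term moves the barrier, counted from the minimum at the reactant end of the path, by 0.1 kcal/mol, which counts as about the same.

What does another functional with another basis set give for these structures? The calculation gives a 48.7 kcal/mol barrier in electronic energy above the minimum at the reactant end of the path at M06-2X/def2-TZVP//B3LYP-D3(BJ)/def2-SVP in the gas phase, along with a reaction energy of 0.2 kcal/mol in electronic energy between the minima at the two ends of the path at M06-2X/def2-TZVP//B3LYP-D3(BJ)/def2-SVP in the gas phase. For the barrier, the calculation finds that going from B3LYP-D3(BJ)/def2-SVP to M06-2X/def2-TZVP//B3LYP-D3(BJ)/def2-SVP, in electronic energy in the gas phase, raises the barrier, counted from the minimum at the reactant end of the path, by 4.8 kcal/mol.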